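Which bonds have to be made and broken in `C[C:8](/[CH:1]=[C:7](/Cl)[CH:3]=[CH2:9])=[C:2]=O>>C[C:8]1=[CH:1][C:7](Cl)=[CH:3][CH2:9][C:2]1=O`? The step drawn here, read from left to right, is a six-electron ring closure of a dienylketene to a cyclohexa-2,4-dienone.

Start on the left, and you find an open chain. Its ketene end runs from the oxygen through C2 to C8, and its diene runs from C1 to the methylene end at C9. Now look to the right, where you find a six-membered ring ketone with two ring double bonds.

What is new on the product side? C2-C9 forms, joining the ketene carbon to the methylene end, and that closes the ring. What is gone? As drawn, no pair of atoms loses its bond altogether; you lose double bonds instead. C2-C8 drops to a single bond. C1-C7 drops to a single bond. C3-C9 drops to a single bond. And where do new double bonds appear? C8-C1 rises to a double bond, and C7-C3 rises to a double bond.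

What else do you see on these atoms? A methyl group stands on C8, and a chlorine atom stands on C7.

Geometries, harmonic frequencies and energies are all computed at B3LYP-D3(BJ)/def2-SVP in the gas phase; a reaction energy here is the product side's energy less the reactant side's, taken between the reactant and the product, each at its lowest located minimum; the class is one in which one molecule becomes another; free energies are for ideal gases at 298.15 K, each species at 1 atm. A correction of +2.9 kcal/mol leads from this step's reaction energy of -30.4 kcal/mol in electronic energy to -27.5 kcal/mol in free energy. Of this correction +0.7 kcal/mol is zero-point energy and thermal enthalpy and +2.2 kcal/mol the entropy term. Over 14,077 computed steps of every class in which one molecule becomes another (up to 26 non-hydrogen atoms), around a median of 0.0 kcal/mol, four in five of the corrections lie from -1.7 kcal/mol to +2.8 kcal/mol; without a class to go by, the estimate is the electronic reaction energy itself, give or take 2.8 kcal/mol. Counting this class alone, 127 steps give a median correction of +3.4 kcal/mol, four in five between +2.6 kcal/mol and +4.3 kcal/mol; this step's own correction lies inside that range. With the class known, add 3.4 kcal/mol to a further step's electronic reaction energy to get the one in free energy, with a margin of 0.9 kcal/mol, that range's farthest reach from its median; such a margin covers the correction alone and says nothing of how accurate either reaction energy is. Worked on this step, the rule by the count of molecules keeps -30.4 kcal/mol; computed: -27.5 kcal/mol; 2.9 kcal/mol apart, outside the count's margin of 2.8 kcal/mol. The class's rule, worked likewise: -30.4 kcal/mol plus 3.4 kcal/mol gives -27.0 kcal/mol, 0.5 kcal/mol from the computed -27.5 kcal/mol, inside the class's margin of 0.9 kcal/mol; of the two the class's rule lands nearer.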